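Six atoms make up the ring in which the bonds change, and the step that closes it is drawn as `CC(=O)O[C:8]([CH:9]=[CH2:6])=[CH2:5].CC/[CH:2]=[N:3]/C>>CC[C@H:2]1[CH2:6][CH:9]=[C:8](OC(C)=O)[CH2:5][N:3]1C`. The step drawn here, read from left to right, is a hetero-Diels-Alder reaction of a diene with a heterodienophile. Reading the labels around the ring, the chain of the first molecule runs C5, C8, C9, C6, with methylene ends at C5 and C6 and the acetoxy group attached to C8. The second molecule contributes C2, which bears the ethyl group, and N3, which bears the methyl group. Two bonds form, C6-C2 and C5-N3. C9-C8 rises to a double bond, while C6-C9, C8-C5 and C2-N3 each drop to a single bond. The transition state on this path is exo, the reference group being the ethyl group.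

Three things are open. How high is the saddle point above its starting materials? From which starting point does that height count? How far does the number move when the method applied to the same structures changes?

A number needs a convention: unless something else is named, an energy here is an electronic energy at ωB97M-V/def2-TZVP on geometries from B3LYP-D3(BJ)/def2-SVP in the gas phase and a barrier is counted from the separated molecules. Under that convention the calculation arrives at a barrier that comes to 24.0 kcal/mol in electronic energy above the separated molecules at ωB97M-V/def2-TZVP//B3LYP-D3(BJ)/def2-SVP in the gas phase.

Two partners can also settle into a complex, and that minimum offers a second zero. From there the same saddle point presents a barrier that comes to 23.7 kcal/mol in electronic energy above the complex of the two partners at ωB97M-V/def2-TZVP//B3LYP-D3(BJ)/def2-SVP in the gas phase. The level that supplied the geometries can be asked the same question. The barrier in electronic energy at B3LYP-D3(BJ)/def2-SVP in the gas phase counted from the complex of the two partners and that counted from the separated molecules lie 0.5 kcal/mol apart, which counts as about the same. One caution: in a basis of this size each partner borrows the other's basis functions once the two are close, which lowers the complex and the transition state by a few kcal/mol against the separated molecules (basis-set superposition).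

The comparison of methods that comes next returns to the count from the separated molecules. The structures stay fixed, and only the evaluation of their energies changes. On the geometries optimised at B3LYP-D3(BJ)/def2-SVP, the saddle point's and those of the minima on both sides, the barrier in electronic energy above the separated molecules in the gas phase comes to 19.0 kcal/mol at B3LYP-D3(BJ)/def2-SVP, 28.0 kcal/mol at B3LYP/6-31G(d), 23.4 kcal/mol at M06-2X/def2-TZVP, 22.1 kcal/mol at ωB97X-D/def2-SVP and 24.0 kcal/mol at ωB97M-V/def2-TZVP. Each entry can also be read as a shift from the level of the geometries. Taking the methods one at a time, from B3LYP-D3(BJ)/def2-SVP to B3LYP/6-31G(d)//B3LYP-D3(BJ)/def2-SVP the barrier, counted from the separated molecules, rises by 9.0 kcal/mol; both barriers are in electronic energy in the gas phase. Next, from B3LYP-D3(BJ)/def2-SVP to M06-2X/def2-TZVP//B3LYP-D3(BJ)/def2-SVP the barrier, counted from the separated molecules, rises by 4.4 kcal/mol; both barriers are in electronic energy in the gas phase. Last, from B3LYP-D3(BJ)/def2-SVP to ωB97X-D/def2-SVP//B3LYP-D3(BJ)/def2-SVP the barrier, counted from the separated molecules, rises by 3.1 kcal/mol; both barriers are in electronic energy in the gas phase.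

Where does the step lead? It leads to `CC[C@H:2]1[CH2:6][CH:9]=[C:8](OC(C)=O)[CH2:5][N:3]1C`, a ring of six atoms with N3 in it and the double bond now between C9 and C8. The level of the geometries returns a reaction energy of -33.2 kcal/mol in electronic energy between the minima at the two ends of the path at B3LYP-D3(BJ)/def2-SVP in the gas phase. The ring closure has a reaction energy of -35.0 kcal/mol in electronic energy between the minima at the two ends of the path at ωB97M-V/def2-TZVP//B3LYP-D3(BJ)/def2-SVP in the gas phase.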